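The 1,3-dioxolan-2-yl member: `[BH3-:3][NH3+:6].C[C:9](CC1OCCO1)=[O:1]>>[BH2:3][NH2:6].C[C@@H:9](CC1OCCO1)[OH:1]`

The isobutyl member: `[BH3-:3][NH3+:6].CC(C)CC[C:9](C)=[O:1]>>[BH2:3][NH2:6].CC(C)CC[C@@H:9](C)[OH:1]`

Taken from left to right as drawn, the one reaction is a transfer of two hydrogens from an amine borane to a carbonyl group and so is the other.

Both reactions start from the same amine borane, in which H3 stands on B3 and H6 on N6. In both, the second left-hand molecule is a ketone with O1 as its carbonyl oxygen and with a methyl group and a methylene group on its carbonyl carbon C9. On the right-hand side stand a secondary alcohol and an uncharged boron-nitrogen molecule with two hydrogens on B3 and two on N6. The right-hand side has H3-C9 and H6-O1, which the left-hand side lacks; B3-H3 and H6-N6 are gone, and C9-O1 drops to a single bond. The one changed group is the substituent on the methylene carbon next to C9. In the 1,3-dioxolan-2-yl member it is a ring of five atoms, two of them oxygens, attached through the ring carbon between those oxygens. In the isobutyl member it is an open, branched chain of four carbons, attached through its own methylene end. On each side of both reactions, that methylene carbon separates the group from C9: the group stands on no atom whose bonds change, but on a neighbour of one.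

Two reaction energies within 1.0 kcal/mol of each other are too close to call; otherwise the more negative one is named as the lower; reactants and products keep the structures optimised at B3LYP-D3(BJ)/def2-SVP, where their harmonic frequencies are computed as well; the four reaction energies are computed at B3LYP-D3(BJ)/def2-SVP for the gas phase; both reaction energies are defined alike: the difference between the separate, relaxed molecules of the two sides, with the left-hand side subtracted; in the free energies the temperature is 298.15 K and each molecule is an ideal gas at 1 atm.

Taken in electronic energy, the reaction energy is -21.0 kcal/mol in the 1,3-dioxolan-2-yl member's case and -17.6 kcal/mol in the isobutyl member's: a difference of 3.4 kcal/mol, and the 1,3-dioxolan-2-yl member lies lower.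

The reaction energies in free energy are -18.3 kcal/mol (the 1,3-dioxolan-2-yl member) and -15.0 kcal/mol (the isobutyl member): the 1,3-dioxolan-2-yl member is lower in reaction energy by 3.3 kcal/mol.

The difference, the isobutyl member's reaction energy less the 1,3-dioxolan-2-yl member's, is itself a reaction energy: that of a formal exchange, the isobutyl member's reaction run forwards and the 1,3-dioxolan-2-yl member's run backwards.

The shifts from electronic energy to free energy are +2.7 kcal/mol (the 1,3-dioxolan-2-yl member) and +2.6 kcal/mol (the isobutyl member); that takes the difference from +3.4 kcal/mol to +3.3 kcal/mol: a change of 0.1 kcal/mol.

Within the class (271 counted pairs from 249 reactions), by size, reaction energies shift by 2.0 kcal/mol in the median and differences change by 0.4 kcal/mol; eight in ten differences change by no more than 0.8 kcal/mol; a lower member is named in electronic energy in 198 pairs; in free energy that member stays lower in 184, gives way in none, and the call is too close in 14; this pair was itself counted.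

If a further pair from the class is to be judged, take the difference in free energy to be its value in electronic energy: within 0.8 kcal/mol of that value eight times out of ten; the lower member stays the lower in 184 of 198 pairs that can be ranked; one reaction energy alone shifts by 2.0 kcal/mol in the median, at least double the 0.4 kcal/mol of a difference; whether the harmonic treatment is right in itself, these counts do not say.

The rule, applied to this pair, misses by 0.1 kcal/mol, within the 0.8 kcal/mol allowed; the ranking is the same both times: the 1,3-dioxolan-2-yl member lies lower in electronic energy and in free energy.

How often such an estimate holds was counted on some computed cases of the class; for further cases it may hold less often.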